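What happens to the bonds in the rearrangement `[CH:4]#[C:9][CH:6]1[N:8]=[CH:3]1>>[CH:4]1=[C:9]=[CH:6][N:8]=[CH:3]1`, and how high is its barrier? An ethynyl group sits on C6 of the reactant: C9 is bonded to C6, C9 and C4 share a triple bond, and C4 bears the terminal hydrogen. C6 belongs to a three-membered ring with N8 and C3, and besides the ethynyl group it bears one hydrogen. C3 bears one hydrogen as well and is joined to N8 by a double bond, while N8 carries no substituent. C3 and C6 are joined to each other by the single bond that closes the ring. All atoms are drawn neutral on both sides of the arrow. Steps of two public data sets, computed anew, with the same pattern of forming, breaking and order-changing bonds between the same elements make up its class.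

Of the bonds drawn, one forms and one breaks, both at C3. The ring bond C3-C6 breaks and the new bond C3-C4 forms, so C3 exchanges C6 for C4 as its carbon neighbour. In the same step C6-C9 rises to a double bond, and C9-C4 drops from a triple to a double bond. C3-N8 is drawn as a double bond and C6-N8 as a single bond on both sides of the arrow. The three hydrogens stay on the carbons that bore them, and N8 remains bonded to C3 and C6. What is new in the product is a five-membered ring that holds C3, C4, C9, C6 and N8, with C9 now bearing two double bonds, one to C4 and one to C6.

On geometries from B3LYP-D3(BJ)/def2-SVP throughout: electronic energies in the gas phase, with barriers from the minimum at the reactant end of the path. At M06-2X/def2-TZVP this step's barrier is 79.8 kcal/mol, at ωB97M-V/def2-TZVP 81.3 kcal/mol: a move by +1.5 kcal/mol. The 32 steps of its class computed alike show +1.2 kcal/mol in the median for that change, eight of ten between -1.4 kcal/mol and +1.7 kcal/mol: this step lies inside that span. In eight of ten or more of these steps the class's median, added to the barrier at M06-2X/def2-TZVP, gave the barrier at ωB97M-V/def2-TZVP to within 2.6 kcal/mol: on a next step of the class computed alike allow for that much. On this step itself 79.8 kcal/mol with the median added gives 81.0 kcal/mol, 0.3 kcal/mol from the 81.3 kcal/mol at ωB97M-V/def2-TZVP: within that allowance; with nothing added the two barriers lie 1.5 kcal/mol apart; this step is one of the 32 steps counted.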